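Which bonds have to be made and broken in `[CH:1]#[N+:7][CH2-:9].CC(=O)N(C)[C:8](C)=[CH2:5]>>CC(=O)N(C)[C@@:8]1(C)[CH2:9][N:7]=[CH:1][CH2:5]1`, and what does its barrier come to?

Two bonds have to be made, C1-C5 and C9-C8, and nothing has to be broken outright. C5-C8 drops to a single bond, from the double bond of the alkene. As drawn, from left to right, this step is a 1,3-dipolar cycloaddition of a nitrile ylide to an alkene.

Take the two molecules in turn. The nitrile ylide `[CH:1]#[N+:7][CH2-:9]` is a chain of three heavy atoms. C1 at one end bears one hydrogen and is joined by a triple bond to N7, the middle atom, which carries a formal positive charge. N7 is joined by a single bond to C9 at the other end, a methylene carbon with two hydrogens and a formal negative charge. The two ends of this chain take up the new bonds, and N7 stays between them.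

The alkene `CC(=O)N(C)[C:8](C)=[CH2:5]` has a double bond with two different ends. C5 is a bare methylene end with two hydrogens. C8 bears no hydrogen: it carries a methyl group and an amide nitrogen, and that nitrogen in turn carries a methyl group of its own and an acetyl group. The amide group keeps all its bonds as drawn.

Now put the ends together as the labels pair them. C1 of the ylide meets C5, the methylene end of the alkene, and C9 of the ylide meets C8, the end with the two substituents.

The product is a five-membered ring that runs C1, C5, C8, C9, N7 and back to C1. The formal charges are gone from N7 and C9. N7 now bears a double bond to C1, which keeps its one hydrogen, C5 and C9 are methylene carbons of the ring, and C8 is a ring carbon with the methyl group and the amide nitrogen on it, drawn with one configuration.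

Both barriers count from the separated molecules, at B3LYP-D3(BJ)/def2-SVP, with geometries and harmonic frequencies of that level, as ideal gases at 298.15 K and 1 atm each; in this class two molecules meet at the saddle point. From electronic to Gibbs free energy a barrier adds three changes: zero-point energy, thermal enthalpy, and entropy times minus the temperature. In electronic energy 7.8 kcal/mol, in free energy 22.6 kcal/mol: this reaction's correction comes to +14.8 kcal/mol. The entropy term alone comes to +13.8 kcal/mol: at the saddle point two molecules move as one unit, and free motion has turned into vibration. 104 reactions counted for the class: a median correction of +13.2 kcal/mol, four in five between +12.6 kcal/mol and +13.8 kcal/mol; here it lies over that range. A margin of 0.6 kcal/mol around the electronic barrier plus 13.2 kcal/mol took in at least four in five of these reactions: keep it for a further reaction. 7.8 kcal/mol plus 13.2 kcal/mol makes 21.0 kcal/mol; computed: 22.6 kcal/mol; the gap, 1.6 kcal/mol, lies outside the margin.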